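`Br[C:8]([CH:5]=[CH2:1])=[CH2:3].C[CH:7]=[O:4]`

Six atoms make up the ring in which the bonds change: C1, C5, C8 and C3 from one molecule, C7 and O4 from the other. The four carbons belong to the diene `C=CC(=C)Br`, labelled `Br[C:8]([CH:5]=[CH2:1])=[CH2:3]`. One of its double bonds joins C1 to C5, the other joins C8 to C3, and a single bond links C5 to C8. C1 and C3 are the two methylene ends of the chain. C5 carries one hydrogen, and C8 carries the bromine atom, so the bromine stands on an inner carbon of the chain, directly next to the end C3. The other molecule is the aldehyde `CC=O`, labelled `C[CH:7]=[O:4]`. Its carbonyl carbon C7 bears one hydrogen and a methyl group and is doubly bonded to O4. The two molecules meet on the endo path. Two bonds form in the same step: C1-C7 forms between a methylene end of the diene and the carbonyl carbon, and C3-O4 forms between the other methylene end and the carbonyl oxygen. C5-C8 rises to a double bond. C1-C5 drops to a single bond, C8-C3 drops to a single bond, and C7-O4 drops to a single bond. The product is `C[C@H]1CC=C(Br)CO1`, labelled `C[C@H:7]1[CH2:1][CH:5]=[C:8](Br)[CH2:3][O:4]1`, a six-membered ring that holds one oxygen atom and one carbon-carbon double bond. The bromine atom remains on C8, now a ring carbon of that double bond, with C3 as a ring methylene between C8 and O4. The methyl group remains on C7, which is bonded to O4 and C1 in the ring and is drawn as a stereocentre. C7 and C8 stand opposite each other, with O4 and C3 on one side of the ring and C1 and C5 on the other.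

30 reactions that we have computed ourselves make up a card of this reaction's class: each, as drawn, a hetero-Diels-Alder reaction of a diene with a heterodienophile, each with a path that joins its two ends; all of them are computed here along the path that takes the endo approach, and pair a 2-substituted open-chain diene with an aliphatic aldehyde. A barrier counts from the separated molecules; all energies are electronic, at ωB97M-V/def2-TZVP//B3LYP-D3(BJ)/def2-SVP in the gas phase. Eight of ten barriers of the card lie between 19.1 kcal/mol and 29.4 kcal/mol; the median is 27.0 kcal/mol. With each member left out in turn, the median of the others misses its barrier by 2.6 kcal/mol on the mean and comes within two kcal/mol for 60% of them. Made without this reaction, the estimate is 27.0 kcal/mol. Its calculated barrier is 27.5 kcal/mol. Against the card's middle eight tenths this barrier lies inside the span. The estimate came out 0.5 kcal/mol too low, a miss smaller than the card's mean error of 2.6 kcal/mol. At the saddle point, C1-C7: between 2.03 Å and 2.10 Å in eight of ten of the card's reactions, 2.06 Å by the card's estimate, 2.06 Å in the calculation; C3-O4: between 1.95 Å and 2.04 Å in eight of ten of the card's reactions, 2.00 Å by the card's estimate, 1.99 Å in the calculation. By how far its bonds have changed, this is a central transition state.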